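I start with what is drawn: `[SiH3:9][CH2:2][CH2:7][F:1]>>[SiH3:9][F:1].[CH2:2]=[CH2:7]`. C2 carries the silyl group, with Si9 as its silicon. C7 carries the fluorine, F1. C2 and C7 are two methylene carbons joined to each other. No atom carries a formal charge. One molecule goes in and two come out. So I commit to the bookkeeping: Si9-F1 forms, Si9-C2 breaks, C7-F1 breaks, and C2-C7 rises to a double bond.

As drawn, from left to right, this step is a four-centre beta-elimination of a 2-substituted ethylsilane.

What would one expect from these structures alone? The forecaster reasoned that the barrier would come from the cyclic four-centre arrangement and from poor overlap of fluorine lone pairs across two centres. The forecaster argued that silicon would readily take on extra coordination, and that F1 would be shared between Si9 and C7. The forecaster concluded that the Si9-F1 contact should develop before C7-F1 weakens seriously. It reasoned that the path would have two stages, fluorine transfer and then ethylene release. The forecaster expected a central transition state from a strong new bond and moderate exothermicity.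

I turn to the calculation and fix the terms: what follows is electronic energy at B3LYP-D3(BJ)/def2-SVP in the gas phase wherever nothing else is named, with each barrier counted from the minimum at the reactant end of the path. Also, by bond order is meant the Wiberg bond order in the IAO basis, by charge the IAO charge.

I keep my eye on F1 and its two partners, Si9 and C7, and on Si9-C2 as well. At 24% of the stretch of the path in which the bonds change the electronic energy at B3LYP-D3(BJ)/def2-SVP in the gas phase is 19.1 kcal/mol above the minimum at the reactant end of the path, with Si9-F1 at 2.08 Å (bond order 0.16), Si9-C2 at 1.98 Å (0.82), C7-F1 at 1.50 Å (0.76).

Where does the transition state lie? The transition state comes at 51% of the stretch of the path in which the bonds change. I note that place and ask for the height. The climb to the transition state comes out as a barrier of 33.3 kcal/mol in electronic energy above the minimum at the reactant end of the path at ωB97M-V/def2-TZVP//B3LYP-D3(BJ)/def2-SVP in the gas phase. The path itself gives a barrier of 36.2 kcal/mol in electronic energy above the minimum at the reactant end of the path at B3LYP-D3(BJ)/def2-SVP in the gas phase. The blind forecast of 42.0 kcal/mol for the barrier in electronic energy above the minimum at the reactant end of the path at B3LYP-D3(BJ)/def2-SVP in the gas phase was 5.8 kcal/mol too high.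

How far have the three drawn bonds moved at that point? The blind forecast that the transition state would be central holds: the three forming and breaking bonds have made 52% of their change in bond order at the transition state, on average: by that measure (under 40% early, over 60% late) it is central; where it lies on the way, in per cent of the stretch, is another measure.

Now the shape of the path. The blind forecast that the path would run in two stages does not hold: along the path the bonds change in one stage. I check the three drawn bonds one by one. Si9-F1 is half changed at 49% of the stretch of the path in which the bonds change; Si9-C2 is half changed at 54% of that stretch; C7-F1 is half changed at 47% of that stretch. That leaves the sequence of Si9-F1 and C7-F1: the blind forecast that Si9-F1 would change before C7-F1 along the path stays open: the calculation does not settle it.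

I move to the product side of the transition state, with Si9-C2 in view. At 98% of the stretch of the path in which the bonds change the electronic energy at B3LYP-D3(BJ)/def2-SVP in the gas phase is 3.5 kcal/mol above the minimum at the reactant end of the path, with Si9-F1 at 1.65 Å (bond order 0.67), Si9-C2 at 2.65 Å (0.09), C7-F1 at 2.34 Å (0.02). The point at 98% of that stretch is not the path's end: its energy stands 14.3 kcal/mol above the minimum at the product end of the path. The step carries a -10.8 kcal/mol reaction energy in electronic energy between the minima at the two ends of the path at B3LYP-D3(BJ)/def2-SVP in the gas phase.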